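The azomethine ylide `CC(=O)/[CH:8]=[N+:2](/C)[CH2-:6]` holds three reacting atoms in a row: C8, N2 and C6. C8 bears one hydrogen and an acetyl group, whose carbonyl carbon is bonded directly to C8. N2 bears a methyl group and carries the formal positive charge. C6 is a methylene end with two hydrogens and the formal negative charge, and it bears no other group. The alkene `N#C/[CH:4]=[CH:3]/C#N` has two reacting atoms, C4 and C3. Each of them bears one hydrogen and one cyano group, and as drawn the two cyano groups lie trans across the double bond. The product is `CC(=O)[C@@H:8]1[N:2](C)[CH2:6][C@H:3](C#N)[C@H:4]1C#N`.

As drawn, from left to right, this step is a 1,3-dipolar cycloaddition of an azomethine ylide to an alkene.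

Two bonds form in this step. C8-C4 forms between the ylide carbon that bears the acetyl group and one alkene carbon, and C6-C3 forms between the methylene end and the other alkene carbon. C4-C3 and C8-N2 each drop to a single bond. C8 is joined through N2 to C6, and C6 is joined through C3 and C4 back to C8, so a ring closes. The ylide supplies three ring atoms and the alkene two. The ring of the product runs C8, N2, C6, C3, C4 and counts five atoms, one of them nitrogen.

Each group stays on the atom that bore it as drawn: the acetyl group on C8, the methyl group on N2, and one cyano group on each of C3 and C4. In the product, C8, C3 and C4 each bear one hydrogen, C6 bears two, and N2 and C6 carry no formal charge. C8, C3 and C4 are drawn as stereocentres, and C6 is a ring methylene. The new bond C8-C4 therefore links a carbon bearing an acetyl group to a carbon bearing a cyano group. The new bond C6-C3 links a carbon bearing only hydrogens to a carbon bearing a cyano group. In the transition state the carbonyl of the acetyl group lies s-cis to the reacting C8-N2 double bond.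

How far a bond has come means the share that it has made of its change in Wiberg bond order between the path's two ends; energies are electronic, at B3LYP-D3(BJ)/def2-SVP, in the gas phase, counted from the complex of the two partners. 3.2 kcal/mol is the barrier, -32.3 kcal/mol the reaction energy. At the saddle point C8-C4 measures 2.44 Å (bond order 0.24) and C6-C3 measures 2.28 Å (bond order 0.33). The 258 steps of its class, computed alike, have a median of 27% for how far the two forming bonds have come at the saddle point, and eight of ten lie between 20% and 30%; here it is 26% on the mean: this step lies inside that span. Of these steps the half with a reaction energy of -43.0 kcal/mol or under has its saddle points at a median of 26%, the other half at 27%: within a point of each other: in this class the two halves do not part; this step is of the less downhill half. Beside two other classes computed alike, from the most downhill on, each with its median reaction energy and the median of how far the bonds have come at its saddle points: this step's class, 258 steps: -43.0 kcal/mol, 27%; a four-electron ring opening of a 2H-oxete, 209 steps: -27.6 kcal/mol, 48%; a Chugaev elimination, 42 steps: +2.6 kcal/mol, 45%. Eight of ten or more of the steps of this step's class keep within 7 points of its median; allow for as much on a next step of the class. For steps much like this one the more reliable ωB97M-V/def2-TZVP puts the reaction energy about 12 kcal/mol lower than B3LYP-D3(BJ)/def2-SVP does, which would make it about -44 kcal/mol for this step. At ωB97M-V/def2-TZVP the median reaction energy for this step's class would be about -52 kcal/mol in place of -43.0 kcal/mol.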